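`Cc1n[cH:12][cH:1][o:8]1>>CC1=N[CH2:12][C-:1]=[O+:8]1` is the first reaction, and `C=[C:3]=[CH:10][N:9]=[C:5]=O>>C=[C:3]1[N:9]2[C:5](=O)[CH:10]12` is the second. The two share no molecule.

What goes into the first reaction is an oxazole that bears a methyl group. Its ring has five members: one oxygen, one nitrogen and three carbons. The methyl group stands on the carbon between oxygen and nitrogen, and that carbon is not among the reacting atoms. The other two ring carbons are C12, next to the nitrogen, and C1, next to the ring oxygen O8. Each of them carries one hydrogen, and the hydrogen on C1 is H1.

H1 is the atom that moves. C1-H1 breaks and C12-H1 forms: the hydrogen passes from one ring carbon to its neighbour. The ring itself remains closed, and the methyl group and the nitrogen keep their partners.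

The ring bonds around the two carbons are redrawn. C12-C1 drops to a single bond. C1-O8 rises to a double bond. The carbon-nitrogen double bond next to the methyl group is drawn on the product side too.

What is there at the end was not there at the start. C12 now carries two hydrogens and is a methylene group. C1 carries none: it is bonded to C12 and O8 alone and is drawn with a formal negative charge. O8 is drawn with a formal positive charge. The molecule has no net charge on either side of the arrow.

At the saddle point three of the four named atoms, C1, H1 and C12, form a ring. O8 lies outside it, at the end of a bond that changes.

The level is ωB97M-V/def2-TZVP on geometries from B3LYP-D3(BJ)/def2-SVP in the gas phase throughout; each barrier is counted from the minimum at the reactant end of the path. A frequency calculation at B3LYP-D3(BJ)/def2-SVP gives the zero-point and thermal terms; the temperature is 298.15 K.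

For the first reaction, in kcal/mol: 64.2 in electronic energy, 60.9 with zero-point energy, 60.9 as an enthalpy, 60.9 as a free energy (harmonic, 1 atm), 60.9 as a free energy (low modes after Grimme, 1 M).

The second reaction starts from an open chain, an allene joined to an isocyanate group. At one end stands a methylene group, doubly bonded to C3. C3 is doubly bonded to C10, which carries one hydrogen. C10 is singly bonded to N9, the nitrogen of the isocyanate group. N9 is doubly bonded to C5, and C5 to the terminal oxygen. There is no ring at the start.

Two bonds form. C10-C5 forms between the carbon that carries the hydrogen and the isocyanate carbon. N9-C3 forms between the nitrogen and the central carbon of the allene. Every atom keeps the partners it had.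

Two double bonds of the chain are drawn single at the end. C10-C3 drops to a single bond. N9-C5 drops to a single bond. The methylene group keeps its double bond to C3, and C5 keeps its double bond to oxygen.

The product is made of two three-membered rings that share one edge. One ring holds C3, N9 and C10, the other N9, C5 and C10; the shared edge runs between N9 and C10. The methylene group stands outside the rings on C3, the carbonyl oxygen outside them on C5. All three hydrogens remain where they were: two on the methylene group, one on C10.

The barrier of the second reaction, kind by kind, in kcal/mol: 63.8 (electronic energy), 61.7 (with zero-point energy), 61.2 (enthalpy), 62.6 (free energy, harmonic, 1 atm), 62.4 (free energy, low modes after Grimme, 1 M).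

From 1 atm to 1 M neither free-energy barrier moves: in each reaction one species becomes one saddle point. The low modes' treatment after Grimme moves the first reaction's barrier by 0.0 and the second's by -0.2 kcal/mol in the last step, apart from the standard state.

The drawings show likenesses. Each molecule holds four carbons, one nitrogen and one oxygen. In each, a carbon-carbon double bond at the start is drawn single at the end, and in each a methylene group is found in the product.

The drawings show differences too. The oxazole is a ring at the start and keeps it; the allenyl isocyanate is a chain and closes two rings. One product is drawn with formal charges, the other with none. In the oxazole one bond forms and one breaks; in the chain two form. The oxazole has a methyl group that stands apart from the change; the chain has nothing of the kind.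

Read off the drawings, one or more of the bonds that form or break in the first reaction end at a hydrogen atom, in the second reaction none does; both start from one molecule and end as one.

For the hydrogen shift from C1 to C12 in the oxazole ring, among the 830 reactions from one molecule, where a hydrogen goes from carbon to carbon, the zero-point step has a median of -3.7 and its first and last tenth at -5.2 and -2.7 kcal/mol: the first reaction's, -3.3 kcal/mol, lies between these two tenths. In the double ring closure of the allenyl isocyanate, the second reaction's zero-point step, -2.1 kcal/mol, lies between the first and the last tenth of the 5,257 reactions from one molecule with no hydrogen among the atoms whose bonds form or break: median -1.9, first and last tenth -3.3 and -0.8 kcal/mol.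

Hydrogen shift and ring closure set side by side, zero-point energy shifts the first reaction's barrier by -3.3 and the second reaction's by -2.1 kcal/mol; 1.2 kcal/mol lies between the two steps, and the lower one is the first reaction's. Counting the bonds to hydrogen off the drawings gives five in the oxazole and three in the allenyl isocyanate, and above 2,500 cm-1 the first reaction has five modes in the reactant and four at the saddle point, the second three and three; in both the first count equals the number of bonds to hydrogen atoms. C1-H1 is the bond to hydrogen that breaks, and the modes above 2,500 cm-1 move the first reaction's barrier by -4.7 and the second's by +0.1 kcal/mol: the first reaction's part is the lower by 4.8 kcal/mol; all other modes together move the first's by +1.4 and the second's by -2.2 kcal/mol. In the calculations, as in 79 of 100 pairs of this kind, the reaction with a hydrogen among the atoms whose bonds form or break has the lower zero-point step. The modes above 2,500 cm-1 are the stretches of the bonds to hydrogen; in the first reaction the one such bond that breaks has no stretch of that kind at the saddle point: it has become the motion over the barrier, which carries no zero-point energy: so the first reaction's barrier with zero-point energy falls.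

Between the oxazole's hydrogen shift and the isocyanate's ring closure, in electronic energy the two barriers lie within 1.0 kcal/mol of each other; in free energy (low modes after Grimme, 1 M) the second reaction's is the higher by 1.5 kcal/mol.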